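I read the drawing first: `CC(=O)O[C:8]1=[CH:7][C:1](=O)[C@H:9]1F>>CC(=O)O/[C:8]([CH:7]=[C:1]=O)=[CH:9]\F`. The ring has four atoms: C1, C7, C8 and C9. C1 carries the carbonyl oxygen. C8 carries the acetoxy group. C7 carries one hydrogen. C9 carries the fluorine and one hydrogen, and it stands between C1 and C8 in the ring.

As drawn, from left to right, this step is an electrocyclic ring opening of a cyclobutenone to a vinylketene.

I go through the bonds. C1-C9 breaks. C1-C7 rises to a double bond. C8-C9 rises to a double bond. C7-C8 drops to a single bond. In the product, C8 still has the acetoxy group and C9 still has the fluorine.

Now I fix the structures. The saddle point and the minima on both sides were optimised at B3LYP-D3(BJ)/def2-SVP in gas phase. Every other level here is a single point on those structures. So I have four questions. How high is the barrier at the geometry's own level? What does each other level give for it? Where does the product side lie at each level? How far does each barrier stand from the first one?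

Unless something else is named, an energy here is an electronic energy at B3LYP-D3(BJ)/def2-SVP in the gas phase, and a barrier is counted from the reactant at its lowest located minimum. I start at the geometry's own level, where the calculation finds a 21.9 kcal/mol barrier in electronic energy above the reactant at its lowest located minimum at B3LYP-D3(BJ)/def2-SVP in the gas phase.

I take the single points one at a time. The first carries a 22.9 kcal/mol barrier in electronic energy above the reactant at its lowest located minimum at B3LYP/6-31G(d)//B3LYP-D3(BJ)/def2-SVP in the gas phase. Next comes a 22.5 kcal/mol barrier in electronic energy above the reactant at its lowest located minimum at B3LYP/def2-SVP//B3LYP-D3(BJ)/def2-SVP in the gas phase. Then I have a 22.3 kcal/mol barrier in electronic energy above the reactant at its lowest located minimum at B3LYP-D3(BJ)/6-31G(d)//B3LYP-D3(BJ)/def2-SVP in the gas phase. After that stands a 21.2 kcal/mol barrier in electronic energy above the reactant at its lowest located minimum at B3LYP-D3(BJ)/def2-TZVP//B3LYP-D3(BJ)/def2-SVP in the gas phase. The final single point carries a 26.2 kcal/mol barrier in electronic energy above the reactant at its lowest located minimum at M06-2X/6-31G(d)//B3LYP-D3(BJ)/def2-SVP in the gas phase.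

Now the product side. I begin again at the geometry's own level, with a reaction energy in electronic energy between the separate, relaxed molecules of the two sides at B3LYP-D3(BJ)/def2-SVP in the gas phase that comes to 0.3 kcal/mol. The first single point has a reaction energy in electronic energy between the separate, relaxed molecules of the two sides at B3LYP/6-31G(d)//B3LYP-D3(BJ)/def2-SVP in the gas phase that comes to 3.0 kcal/mol. Next comes a reaction energy in electronic energy between the separate, relaxed molecules of the two sides at B3LYP/def2-SVP//B3LYP-D3(BJ)/def2-SVP in the gas phase that comes to 1.0 kcal/mol. Then I write down a reaction energy in electronic energy between the separate, relaxed molecules of the two sides at B3LYP-D3(BJ)/6-31G(d)//B3LYP-D3(BJ)/def2-SVP in the gas phase that comes to 2.3 kcal/mol. After that stands a reaction energy in electronic energy between the separate, relaxed molecules of the two sides at B3LYP-D3(BJ)/def2-TZVP//B3LYP-D3(BJ)/def2-SVP in the gas phase that comes to -0.4 kcal/mol. The final single point has a reaction energy in electronic energy between the separate, relaxed molecules of the two sides at M06-2X/6-31G(d)//B3LYP-D3(BJ)/def2-SVP in the gas phase that comes to 3.9 kcal/mol.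

Back to the barriers, in the same order, each set against the first one. To begin, set against B3LYP-D3(BJ)/def2-SVP, B3LYP/6-31G(d)//B3LYP-D3(BJ)/def2-SVP moves the barrier, counted from the reactant at its lowest located minimum, by 1.0 kcal/mol, which counts as about the same, both in electronic energy in the gas phase. For the dispersion term on its own, at B3LYP-D3(BJ)/def2-SVP, in electronic energy, the D3(BJ) dispersion term moves the barrier, counted from the reactant at its lowest located minimum, by 0.6 kcal/mol, which counts as about the same. Next, set against B3LYP-D3(BJ)/def2-SVP, B3LYP-D3(BJ)/6-31G(d)//B3LYP-D3(BJ)/def2-SVP moves the barrier, counted from the reactant at its lowest located minimum, by 0.4 kcal/mol, which counts as about the same, both in electronic energy in the gas phase. Then, set against B3LYP-D3(BJ)/def2-SVP, B3LYP-D3(BJ)/def2-TZVP//B3LYP-D3(BJ)/def2-SVP moves the barrier, counted from the reactant at its lowest located minimum, by 0.7 kcal/mol, which counts as about the same, both in electronic energy in the gas phase. Finally, set against B3LYP-D3(BJ)/def2-SVP, M06-2X/6-31G(d)//B3LYP-D3(BJ)/def2-SVP raises the barrier, counted from the reactant at its lowest located minimum, by 4.2 kcal/mol, both in electronic energy in the gas phase. Outside that comparison, ωB97M-V/def2-TZVP, which benchmarks usually find more accurate, gives this step a barrier of 25.9 kcal/mol and a reaction energy of +3.8 kcal/mol on the same geometries. In electronic energy the step is therefore uphill, not downhill.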